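Which bonds have to be made and broken in `C[C:4]#[N+:9][CH2-:8].COC(=O)C[C:3](C)=[CH2:2]>>COC(=O)C[C@@:3]1(C)[C:4](C)=[N:9][CH2:8][CH2:2]1`?

The step drawn here, read from left to right, is a 1,3-dipolar cycloaddition of a nitrile ylide to an alkene. Start with the bonds. Two bonds form, C4-C3 and C8-C2, and none breaks as drawn. C3-C2, the double bond of the alkene, drops to a single bond.

Now the two molecules. In the nitrile ylide the reacting carbons stand at the ends of a three-atom unit, with N9 between C4 and C8. C4 carries a methyl group and is joined to N9 by a triple bond. N9 bears a formal positive charge, and C8 is a methylene end with a formal negative charge. The partner is an ester with a terminal alkene. C2 is a methylene end, while C3 carries a methyl group and a methylene link to the methyl ester group.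

In the product, C4, N9, C8, C2 and C3 make a five-membered ring. C4 and N9 are joined there by a double bond, and both formal charges are gone. C3 is bonded to four carbon atoms and is drawn as a stereocentre of defined configuration.

The barriers told here are electronic energies, all at B3LYP-D3(BJ)/def2-SVP; the geometries are those optimised in the gas phase, and a solvent model enters by single-point energies on them; a barrier is counted from the separated molecules. This step's barrier is 2.0 kcal/mol in the gas phase and 3.5 kcal/mol in a conductor-like polarizable continuum model of toluene, a shift of +1.5 kcal/mol with the change of medium. Across the 166 steps counted in this class, the shift of the barrier has +1.0 kcal/mol as its median and +0.5 kcal/mol to +1.5 kcal/mol as the span of eight in ten; this step is one of the counted; it lies at the upper edge of that span. With a further step of the class in view, the barrier in the gas phase plus 1.0 kcal/mol serves as the estimate of the one in the conductor-like model of toluene, the margin being 0.5 kcal/mol (so far does the span reach from its median); no error of a continuum model is in that margin, only the spread of the shift. Worked through for this step, 2.0 kcal/mol plus 1.0 kcal/mol equals 3.0 kcal/mol, while the conductor-like model of toluene gives 3.5 kcal/mol, a distance of 0.5 kcal/mol, inside the margin; without the 1.0 kcal/mol of the rule the gap is 1.5 kcal/mol.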